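`C[C@:8]1(F)[CH:5]=[CH:7][CH2:4]1`

Methyl and fluorine both sit on C8, the ring carbon that carries no hydrogen, in this step: `C[C@:8]1(F)[CH:5]=[CH:7][CH2:4]1>>C/[C:8](F)=[CH:5]\[CH:7]=[CH2:4]`. As drawn, from left to right, this step is an electrocyclic ring opening of a cyclobutene.

Reactant first, read round the ring: C8, C5, C7, C4, four carbons in all, with the ring closed by the bond from C4 back to C8. Besides its ring neighbours C5 and C4, C8 holds the methyl group and the fluorine, and it is a stereocentre as drawn. C5 and C7 are the two alkene carbons of the ring, each with one hydrogen and no substituent. C4 is a methylene carbon with two hydrogens. C5 is the neighbour of C8, and C7 is the neighbour of C4. Methyl and fluorine therefore stand directly on one end of the bond that has to go, and the methylene carbon is the other end.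

Now the changes. One bond breaks: C8-C4, the single bond between the substituted carbon and the methylene carbon. No bond forms between atoms that were unbonded. The remaining changes stay on the same four carbons. C8-C5 rises to a double bond. C7-C4 rises to a double bond. C5-C7 drops to a single bond.

The product is an open-chain diene. C8 now bears its methyl group and fluorine on a double bond, and C4 is a terminal methylene. As drawn, the methyl group and C7 stand on the same side of the C8-C5 double bond, with the fluorine on the opposite side.

B3LYP-D3(BJ)/def2-SVP, gas phase, for energies, geometries and harmonic frequencies alike; in this class one molecule passes through the saddle point, and both barriers count from the reactant at its lowest located minimum. Zero-point energy is what a molecule's vibrations keep at absolute zero; a barrier takes in its change from starting point to saddle point. In electronic energy 31.7 kcal/mol, with zero-point energy 30.3 kcal/mol: this reaction's correction comes to -1.4 kcal/mol. 208 reactions of the class are counted: their median correction is -1.8 kcal/mol, and four of five run from -2.1 kcal/mol to -1.6 kcal/mol. A margin of 0.3 kcal/mol around the electronic barrier less 1.8 kcal/mol took in at least four in five of these reactions: keep it for a further reaction. For this reaction the median correction gives 29.9 kcal/mol, the computed barrier 30.3 kcal/mol: a gap of 0.4 kcal/mol, outside the margin.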